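Notes to self on the cyano shift in `C/C(CCC#N)=C(/N)O`, written so I can rebuild the argument later.

The forecaster's first thought was that this should be a cyclic group transfer running in one go. The labelled reaction is `C/[C:2](C[CH2:6][C:7]#N)=[C:5](\O)[NH2:8]>>[H]/[N:8]=[C:5](\O)[C:2](C)(C[CH3:6])[C:7]#N`. Reading the drawing: the cyano carbon C7 leaves the methylene carbon C6 and ends up on C2, the alkene carbon that carries the methyl group. H8 leaves the amino nitrogen N8 and ends up on C6. The atoms N8, H8, C6, C7, C2 and C5 are the ones involved. C5 carries both the hydroxyl group and N8. In the product `[H]/[N:8]=[C:5](\O)[C:2](C)([C:7]#N)C[CH3:6]` the carbon C2 has four carbon neighbours.

Now the reasoning toward the guesses. The forecaster reasoned that nothing ionic has to separate, so the barrier should depend on the stretching of the bond to the cyano carbon ahead of any compensation from the new bonds. It thought that the amino and hydroxyl groups on C5 would push electron density toward C2, and that this would help C2 pick up C7. The forecaster judged that cutting a bond between a saturated carbon and a cyano carbon would be costly, and that building a quaternary centre at C2 would add to the cost. From this it expected a high barrier. On the energy balance, the forecaster argued that the bonds traded on the two sides should roughly cancel. With no driving force to speak of, the saddle point was expected to lie in the middle of the path. For the geometry, the forecaster pictured the bond from C6 to the cyano carbon as stretched past a normal single bond yet still unsevered. It pictured H8 as shared between nitrogen and carbon, and the new bond from C6 to H8 was expected to be partly built.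

On to the calculation, geometry to begin with. At the saddle point the reacting atoms form a ring of six atoms, and the vibrational analysis shows a single imaginary frequency of 512i cm-1. The hydrogen starts with N8-H8 measuring 1.01 Å at the reactant end of the path. The optimised saddle point has N8-H8 measuring 1.07 Å at the transition state and C6-H8 measuring 1.86 Å. The forecast of 1.45 Å for C6-H8 was 0.41 Å too short. The cyano carbon starts with C6-C7 measuring 1.46 Å at the reactant end of the path. At the saddle point the computed structure has C6-C7 measuring 2.14 Å at the transition state, next to C2-C7 measuring 1.58 Å. For this carbon-carbon distance, the forecast of 2.10 Å for C6-C7 was 0.04 Å too short, which counts as a hit.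

How far has each bond come? A convention is needed here: the bond orders are of Wiberg's kind, in the IAO basis and the charges are IAO charges, at B3LYP-D3(BJ)/def2-SVP. For the cyano transfer, C2-C7 stands at 82% of its change in bond order at the transition state, and C6-C7 stands at 63% of its change in bond order. For the hydrogen transfer, N8-H8 stands at 20% of its change in bond order, and C6-H8 stands at 14% of its change in bond order. Over all of them, the four forming and breaking bonds have made 45% of their change in bond order on average. The same analysis yields a synchronicity of 0.58 at the transition state. As for the sequence, along the path C6-C7 changes before C6-H8, and along the path N8-H8 and C6-H8 change together. On where the saddle point lies: the blind forecast that the transition state would be central holds: the saddle point is central.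

Energies come at the end. One more convention: what follows is electronic energy at ωB97M-V/def2-TZVP on geometries from B3LYP-D3(BJ)/def2-SVP in the gas phase wherever nothing else is named, with each barrier counted from the minimum at the reactant end of the path. The two ends of the path are separated by a -9.7 kcal/mol reaction energy in electronic energy between the minima at the two ends of the path at ωB97M-V/def2-TZVP//B3LYP-D3(BJ)/def2-SVP in the gas phase. At this level and between these minima, the reaction is more downhill than the rough balance that the forecaster expected. The climb out of the reactant minimum is a barrier in electronic energy above the minimum at the reactant end of the path at ωB97M-V/def2-TZVP//B3LYP-D3(BJ)/def2-SVP in the gas phase that comes to 80.4 kcal/mol. The blind forecast of 42.0 kcal/mol for the barrier in electronic energy above the minimum at the reactant end of the path at ωB97M-V/def2-TZVP//B3LYP-D3(BJ)/def2-SVP in the gas phase was 38.4 kcal/mol too low.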